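On seeing the structures the forecaster pictured sulfur dioxide leaving the ring in one concerted step. It reasoned that the two carbon-sulfur bonds would lengthen together as the carbon skeleton flattened toward a diene.

What does the drawing itself say? The reactant `O=[S:7]1(=O)[CH2:1][CH:9]=[CH:2][C@@H:3]1C1CC1` has a five-membered ring made of S7, C1, C9, C2 and C3. S7 carries two oxygens, and the ring double bond lies between C9 and C2. The products are sulfur dioxide and the diene `[CH2:1]=[CH:9]/[CH:2]=[CH:3]/C1CC1`. C1-S7 and C3-S7 break. C9-C2 drops to a single bond. C1-C9 rises to a double bond. C2-C3 rises to a double bond.

Which of the two carbon-sulfur bonds should stretch further? The two ends of the ring differ. C1 is a methylene carbon with no substituent, and C3 carries the cyclopropyl group. The forecaster reasoned that the cyclopropyl group would stabilise developing radical or partial positive character on C3. It expected C3-S7 to be the longer of the two at the transition state. It thought that the two bonds would stay coupled in a concerted extrusion. Both bonds should stretch past their normal length. It guessed a separate length for each of them.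

Where on the path should the transition state lie? With both bonds stretched and the diene not yet complete, the forecaster judged the transition state to be central.

How high should the climb be? The forecaster assumed that this extrusion would need heating. It reasoned that the release of a gas would have no place in an electronic barrier. It thought that conjugation of the cyclopropyl ring with the product diene would bring the barrier down slightly.

What does the calculation make of the path? The path has a single stage.

Start with the methylene side of the ring. There the optimised structures give a C1-S7 distance of 1.84 Å at the reactant end of the path and then a C1-S7 distance of 2.20 Å at the transition state. The forecast of 2.30 Å for C1-S7 came out 0.10 Å too long, which counts as a hit.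

The substituted side comes next. On this side the calculation has a C3-S7 distance of 1.86 Å at the reactant end of the path and then a C3-S7 distance of 2.40 Å at the transition state. The forecast of 2.45 Å for C3-S7 came out 0.05 Å too long, which counts as a hit. C1-S7 at the transition state, 2.20 Å, is shorter than C3-S7, 2.40 Å.

Next come the bonds themselves. Bond orders are Wiberg bond orders in the IAO basis and charges are IAO charges, at B3LYP-D3(BJ)/def2-SVP. How far have the bonds travelled by the transition state? The two carbon-sulfur contacts carry a bond order of 0.41 for C1-S7 at the transition state and a bond order of 0.30 for C3-S7. C1-S7 stands at 45% of its change in bond order, and C3-S7 stands at 62% of its change in bond order. The carbon skeleton shows a bond order of 1.33 for C1-C9, a bond order of 1.35 for C2-C3 and a bond order of 1.52 for C9-C2. The two breaking bonds have made 53% of their change in bond order on average. As for the place of the transition state on the path, the blind forecast that the transition state would be central holds: the transition state is central.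

What happens to the charges on the way there? Sulfur starts from a charge of 1.89 e on S7 at the reactant end of the path and stands at a charge of 1.51 e on S7 at the transition state. The substituted carbon starts from a charge of -0.28 e on C3 at the reactant end of the path and stands at a charge of -0.13 e on C3 at the transition state. The methylene carbon starts from a charge of -0.44 e on C1 at the reactant end of the path and stands at a charge of -0.36 e on C1 at the transition state.

The energy of the step remains to be settled. Unless something else is named, an energy here is an electronic energy with zero-point energy at ωB97M-V/def2-TZVP on geometries from B3LYP-D3(BJ)/def2-SVP in the gas phase, and a barrier is counted from the minimum at the reactant end of the path. The reaction as drawn comes with a 9.0 kcal/mol reaction energy in electronic energy with zero-point energy between the minima at the two ends of the path at ωB97M-V/def2-TZVP//B3LYP-D3(BJ)/def2-SVP in the gas phase. The climb itself comes out as a barrier of 28.6 kcal/mol in electronic energy with zero-point energy above the minimum at the reactant end of the path at ωB97M-V/def2-TZVP//B3LYP-D3(BJ)/def2-SVP in the gas phase. The blind forecast of 33.0 kcal/mol for the barrier in electronic energy with zero-point energy above the minimum at the reactant end of the path at ωB97M-V/def2-TZVP//B3LYP-D3(BJ)/def2-SVP in the gas phase came out 4.4 kcal/mol too high.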